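Which bonds have to be made and broken between the labelled atoms in `c1ccc([C:7]#[N+:2][N-:8][C:5](c2ccco2)=[O:9])cc1>>c1ccc(-[c:7]2[o:9][c:5](-c3ccco3)[n:8][n:2]2)cc1`, and how high is its barrier in each of two calculations?

As drawn, from left to right, this step is a ring closure of an N-acyl nitrile imine to a 1,3,4-oxadiazole.

One new bond has to be made, C7-O9. No bond between the labelled atoms breaks outright, and the other three changes are changes of bond order. The reactant is an open chain of five labelled atoms, running C7, N2, N8, C5, O9. It is neutral overall, with a formal positive charge on N2 and a formal negative charge on N8. C7 is the carbon of the triple bond to N2, and it carries a phenyl ring. N2 bears nothing beyond its two chain neighbours, and it is joined to N8 by a single bond. N8 has no hydrogen and is joined to C5 by a single bond. C5 is a carbonyl carbon: it holds O9 by a double bond and bears a furan ring, attached through the furan carbon next to the furan oxygen. The two ends of the chain are therefore C7 and O9, and the new bond C7-O9 joins them. C5-O9 drops to a single bond. N8-C5 rises to a double bond. C7-N2 is a triple bond in the reactant and a double bond in the product as drawn. No hydrogen atom takes part, and the phenyl and furan rings carry none of the changing bonds. The product has a new five-membered ring in which O9 links C7 and C5, and it has no formal charges.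

Counted from the reactant at its lowest located minimum: electronic energies, gas phase, geometries from B3LYP-D3(BJ)/def2-SVP throughout.

7.0 kcal/mol at B3LYP-D3(BJ)/def2-SVP, 6.9 kcal/mol at B3LYP-D3(BJ)/def2-TZVP: this step's barrier moves by -0.1 kcal/mol between the two.

For that change the class's median is -0.2 kcal/mol over 97 steps computed alike; eight of ten lie between -0.9 kcal/mol and -0.1 kcal/mol; this step lies at the upper edge of that span.

The class's median move, -0.2 kcal/mol, is small: what counts on a next step of this class computed alike is the allowance: the barrier at B3LYP-D3(BJ)/def2-SVP with the median added came within 0.7 kcal/mol of the barrier at B3LYP-D3(BJ)/def2-TZVP in eight of ten or more of these steps.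

On this step itself 7.0 kcal/mol with the median added gives 6.8 kcal/mol, 0.1 kcal/mol from the 6.9 kcal/mol at B3LYP-D3(BJ)/def2-TZVP: within that allowance; with nothing added the two barriers lie 0.1 kcal/mol apart; this step is itself among the 97 steps counted.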